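`C/[C:8]([CH3:6])=[CH:3]/[CH:7]=[N:2]/c1cccc([N+](=O)[O-])c1`

Two methyl groups sit on C8, and the one that reacts has C6 as its carbon and H6 as one of its three hydrogens. N2, the reacting nitrogen, carries an aryl ring with a nitro group meta to it. C7, the imine carbon, and C3 each carry one hydrogen. The step as drawn: `C/[C:8]([CH3:6])=[CH:3]/[CH:7]=[N:2]/c1cccc([N+](=O)[O-])c1>>C[C:8](=[CH2:6])/[CH:3]=[CH:7]\[NH:2]c1cccc([N+](=O)[O-])c1`. The step drawn here, read from left to right, is a [1,5] sigmatropic shift of hydrogen from a methyl group, cis to the imine carbon and facing the lone pair of nitrogen, to the nitrogen of a 1-azadiene, giving a dienamine. Left molecule: an azadiene, with C7-N2 as the imine double bond and C8-C3 as the alkene double bond conjugated to it; C3 and the aryl ring stand trans across C7-N2. Right molecule: the dienamine, an amine at N2 that carries H6. H6-N2 is the new bond on the product side, and H6-C6 is gone. C6 ends up as a methylene end with two hydrogens. C6-C8 rises to a double bond, and C3-C7 rises to a double bond. C8-C3 drops to a single bond, and C7-N2 drops to a single bond. Counting along the chain with C6 as atom one, C8 is two, C3 three, C7 four and N2 five. The new C3-C7 double bond is drawn cis: C8 and N2 stand on the same side of it. The class is one in which one molecule becomes another; each reaction energy is the difference between the reactant and the product, each at its lowest located minimum: what the product side has, less what the reactant side has; the geometries, the harmonic frequencies and the energies all come from one level, B3LYP-D3(BJ)/def2-SVP in the gas phase; free energies are for ideal gases at 298.15 K, each species at 1 atm. This step has an electronic reaction energy of 2.0 kcal/mol; in free energy it stands at 2.8 kcal/mol: a correction of +0.8 kcal/mol. +0.2 kcal/mol is the entropy term by itself: with the count of molecules unchanged, translation carries over and rotation nearly so; beside the entropy term stands +0.6 kcal/mol of zero-point energy and thermal enthalpy. Leaving the class aside and counting all 14,077 computed steps in which one molecule becomes another, none larger than 26 non-hydrogen atoms, 0.0 kcal/mol is the median correction, and from -1.7 kcal/mol to +2.8 kcal/mol lie four in five; where no class is known, nothing is added to the electronic reaction energy; keep a margin of 2.8 kcal/mol. For the 71 steps counted in this class alone the correction has a median of +1.2 kcal/mol and spans +0.7 kcal/mol to +2.0 kcal/mol in four cases of five; the step told here stands inside that range. With the class known, add 1.2 kcal/mol to a further step's electronic reaction energy to get the one in free energy, with a margin of 0.8 kcal/mol, that range's farthest reach from its median; what the margin covers is the correction's spread, not the error of a reaction energy. Here the rule by the count of molecules leaves 2.0 kcal/mol as it stands, and the calculation gives 2.8 kcal/mol: a gap of 0.8 kcal/mol, inside that rule's margin of 2.8 kcal/mol. The class's rule yields 2.0 kcal/mol plus 1.2 kcal/mol, that is 3.2 kcal/mol, and leaves 0.4 kcal/mol to the computed 2.8 kcal/mol: inside the class's margin of 0.8 kcal/mol; the nearer estimate is the class's.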